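Bonds to track in `O=[c:6]1[o:9][n:5][c:2](-[c:7]2ccc(C3CC3)cc2)[o:3]1>>O=[C:6]=[O:9].c1c[c:7]([N:5]=[C:2]=[O:3])ccc1C1CC1`: C7-N5 forms, and C7-C2, N5-O9 and C6-O3 break. Reading the left side: the five-membered ring runs C6, O9, N5, C2, O3 and back to C6, with a carbonyl oxygen on C6 and the benzene ring attached through C7 at C2. On the right, C6 has departed with O9 and its carbonyl oxygen, C7 sits on N5, and N5, C2 and O3 form a chain. C2-O3 rises to a double bond. O9-C6 rises to a double bond. The cyclopropyl group stands opposite C7 on the benzene ring on both sides and takes no part in the bond changes as drawn. As drawn, from left to right, this step is a loss of carbon dioxide from a dioxazolone to an isocyanate (the Lossen type).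

The saddle point and the minima on both sides were optimised at B3LYP-D3(BJ)/def2-SVP, and every other level here is a single point on those geometries. Questions for later me: how high is the barrier at the level that found the saddle point? What do the four other levels give for it? How far from the starting number does each one land, and in which direction? And what happens to the reaction energy from level to level?

For these notes, energies are given in electronic energy at B3LYP-D3(BJ)/def2-SVP in the gas phase, unless something else is named, and a barrier is counted from the reactant at its lowest located minimum.

The starting number from the calculation is a 41.9 kcal/mol barrier in electronic energy above the reactant at its lowest located minimum at B3LYP-D3(BJ)/def2-SVP in the gas phase. Staying with the same name and changing the basis set, those same geometries give a 37.3 kcal/mol barrier in electronic energy above the reactant at its lowest located minimum at B3LYP-D3(BJ)/def2-TZVP//B3LYP-D3(BJ)/def2-SVP in the gas phase. Turning to the next name on my list, the calculation arrives at a 49.2 kcal/mol barrier in electronic energy above the reactant at its lowest located minimum at PBE0-D3(BJ)/def2-SVP//B3LYP-D3(BJ)/def2-SVP in the gas phase. Its partner with the other basis set comes out with a 46.2 kcal/mol barrier in electronic energy above the reactant at its lowest located minimum at PBE0-D3(BJ)/def2-TZVP//B3LYP-D3(BJ)/def2-SVP in the gas phase. The remaining name on the list yields a 49.3 kcal/mol barrier in electronic energy above the reactant at its lowest located minimum at ωB97X-D/def2-SVP//B3LYP-D3(BJ)/def2-SVP in the gas phase.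

Now the reaction energies, in the same order of levels. The calculation starts from a -39.9 kcal/mol reaction energy in electronic energy between the separate, relaxed molecules of the two sides at B3LYP-D3(BJ)/def2-SVP in the gas phase. Then comes a -43.6 kcal/mol reaction energy in electronic energy between the separate, relaxed molecules of the two sides at B3LYP-D3(BJ)/def2-TZVP//B3LYP-D3(BJ)/def2-SVP in the gas phase. The third entry is a -34.6 kcal/mol reaction energy in electronic energy between the separate, relaxed molecules of the two sides at PBE0-D3(BJ)/def2-SVP//B3LYP-D3(BJ)/def2-SVP in the gas phase. The fourth is a -35.5 kcal/mol reaction energy in electronic energy between the separate, relaxed molecules of the two sides at PBE0-D3(BJ)/def2-TZVP//B3LYP-D3(BJ)/def2-SVP in the gas phase. The list closes with a -38.9 kcal/mol reaction energy in electronic energy between the separate, relaxed molecules of the two sides at ωB97X-D/def2-SVP//B3LYP-D3(BJ)/def2-SVP in the gas phase.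

Back to the barrier, for the shifts against the geometry's own level, in the same order again. Going from B3LYP-D3(BJ)/def2-SVP to B3LYP-D3(BJ)/def2-TZVP//B3LYP-D3(BJ)/def2-SVP, in electronic energy in the gas phase, lowers the barrier, counted from the reactant at its lowest located minimum, by 4.5 kcal/mol. Next, going from B3LYP-D3(BJ)/def2-SVP to PBE0-D3(BJ)/def2-SVP//B3LYP-D3(BJ)/def2-SVP, in electronic energy in the gas phase, raises the barrier, counted from the reactant at its lowest located minimum, by 7.3 kcal/mol. With the other basis set, going from B3LYP-D3(BJ)/def2-SVP to PBE0-D3(BJ)/def2-TZVP//B3LYP-D3(BJ)/def2-SVP, in electronic energy in the gas phase, raises the barrier, counted from the reactant at its lowest located minimum, by 4.4 kcal/mol. Finally, going from B3LYP-D3(BJ)/def2-SVP to ωB97X-D/def2-SVP//B3LYP-D3(BJ)/def2-SVP, in electronic energy in the gas phase, raises the barrier, counted from the reactant at its lowest located minimum, by 7.5 kcal/mol.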